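We start with the reactant side of `C/[CH:9]=[CH:4]\[CH2:2][O:7]/[CH:1]=[CH:5]/C(=O)C(F)(F)F>>C[C@H:9]([CH:4]=[CH2:2])[C@H:5](C(=O)C(F)(F)F)[CH:1]=[O:7]`. As drawn it is an allyl vinyl ether: a crotyl group with a cis double bond hangs by its methylene on the ether oxygen, and the vinyl part carries a trifluoroacetyl group at its outer carbon. The reacting atoms close a ring of six atoms, boat in shape. C5-C9 forms and O7-C2 breaks.

In e, and in the order reactant end of the path, transition state, product end, the labelled atoms bear these IAO charges, at B3LYP-D3(BJ)/def2-SVP: C5 -0.29, -0.27, -0.21; C1 0.13, 0.18, 0.27; O7 -0.29, -0.41, -0.36; C2 -0.05, -0.12, -0.30; C4 -0.17, -0.17, -0.12; C9 -0.11, -0.01, -0.09.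

O7 is the ether oxygen, sitting between the allylic methylene and the vinyl carbon, and it ends as the oxygen of the aldehyde group. In the calculation, the largest shift toward negative charge among the labelled atoms on the way to the transition state is O7's: 0.12 e.

Once more in the order reactant end of the path, transition state, product end, the bonds that change have these Wiberg orders (IAO basis, at B3LYP-D3(BJ)/def2-SVP): C5-C9 0.00, 0.21, 0.97; O7-C2 0.91, 0.29, 0.00; C1-O7 1.17, 1.52, 1.94; C2-C4 1.03, 1.47, 1.97; C5-C1 1.65, 1.36, 0.94; C4-C9 1.91, 1.47, 1.01.

O7-C2 is the link from the ether oxygen to the allylic methylene; C5-C9 joins the vinyl carbon next to the trifluoroacetyl group to the methyl-bearing alkene carbon. For these two we read that among the bonds that form or break the one furthest along at the transition state is O7-C2, which breaks, at 68% of its change in bond order; the one least far along is C5-C9, which forms, at 22%.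

The synchronicity at the transition state is 0.48: it is counted only over the bonds that form or break (C5-C9 and O7-C2), not over those that only change their order, and 1 would mean that all of them have gone through the same share of their change in bond order.

In the mode that belongs to the single imaginary frequency of 311i cm-1 at the transition state, O7-C2 has the largest share of the stretching of the two forming and breaking bonds: 59%.

Reactant end of the path, transition state, product end: in that order, the sum of the Wiberg orders of the changing bonds that end at one atom: O7 (O7-C2 and C1-O7): 2.08, 1.81, 1.94, the transition state's the lowest of the three.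

From the ether to the boat-shaped ring of six atoms, the calculation gives a barrier of 36.9 kcal/mol in electronic energy above the reactant at its lowest located minimum at ωB97M-V/def2-TZVP//B3LYP-D3(BJ)/def2-SVP in the gas phase.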